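What can be read off the drawing before any energy is asked for? In `C/[CH:7]=[CH:4]/[CH2:8][CH2:5]/[CH:2]=[CH:3]/c1ccccn1` a chain of six carbons runs from C7 through C4, C8, C5 and C2 to C3. C7 bears a methyl group and C3 bears the pyridyl ring; C8 and C5 are the two methylene carbons in the middle. To reach `C[C@@H:7]([CH:4]=[CH2:8])[C@H:3](c1ccccn1)[CH:2]=[CH2:5]`, C7-C3 forms and C8-C5 breaks. C7-C4 drops to a single bond, and so does C2-C3. C4-C8 rises to a double bond, as does C5-C2. At the transition state the reacting atoms make a ring of six atoms in the boat shape.

How high should such a saddle point lie? The forecaster reasoned that a boat would lie above a chair arrangement of the same atoms. It reasoned that the ring substituent on C3 should steady the delocalised character at that end and bring the barrier down somewhat. The methyl group was expected to count for little. For the reaction energy the forecaster argued that the product should pay for giving up the conjugation of one alkene with the ring and for its two less substituted vinyl groups.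

Before any number can be read, its convention has to be known: energies are given in electronic energy at ωB97M-V/def2-TZVP//B3LYP-D3(BJ)/def2-SVP in the gas phase, unless something else is named, and a barrier is counted from the reactant at its lowest located minimum. With that fixed, the saddle point stands at a barrier of 47.7 kcal/mol in electronic energy above the reactant at its lowest located minimum at ωB97M-V/def2-TZVP//B3LYP-D3(BJ)/def2-SVP in the gas phase. The blind forecast of 38.0 kcal/mol for the barrier in electronic energy above the reactant at its lowest located minimum at ωB97M-V/def2-TZVP//B3LYP-D3(BJ)/def2-SVP in the gas phase lies 9.7 kcal/mol under the calculated value. As to the balance between the two sides, the blind forecast of 6.0 kcal/mol for the reaction energy in electronic energy between the separate, relaxed molecules of the two sides at ωB97M-V/def2-TZVP//B3LYP-D3(BJ)/def2-SVP in the gas phase lies 1.7 kcal/mol over the calculated value and counts as a hit.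

Is that one number the barrier? What has to be known next is the kind of energy. Adding the vibrational ground state, going from electronic energy to electronic energy with zero-point energy at B3LYP-D3(BJ)/def2-SVP in the gas phase lowers the barrier, counted from the reactant at its lowest located minimum, by 1.7 kcal/mol. One kind further, going from electronic energy to enthalpy at B3LYP-D3(BJ)/def2-SVP in the gas phase lowers the barrier, counted from the reactant at its lowest located minimum, by 2.1 kcal/mol. With the entropy term included, going from electronic energy to free energy (harmonic, 1 atm) at B3LYP-D3(BJ)/def2-SVP in the gas phase moves the barrier, counted from the reactant at its lowest located minimum, by 0.0 kcal/mol, which counts as about the same. How are the softest vibrations to be handled? In the treatment after Grimme each vibration's entropy lies between that of a harmonic oscillator and that of a free rotor, the softer the vibration the closer to the rotor, while zero-point energy and enthalpy stay harmonic. Handled this way, the same saddle point has a barrier of 47.1 kcal/mol in free energy (low modes after Grimme, 1 atm) above the reactant at its lowest located minimum at ωB97M-V/def2-TZVP//B3LYP-D3(BJ)/def2-SVP in the gas phase. Changing the standard state as well leaves a barrier of 47.1 kcal/mol in free energy (low modes after Grimme, 1 M) above the reactant at its lowest located minimum at ωB97M-V/def2-TZVP//B3LYP-D3(BJ)/def2-SVP in the gas phase.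

Which functional and basis set were asked? On that question, keeping the structures of the saddle point and of the minima on both sides as B3LYP-D3(BJ)/def2-SVP gave them, the barrier in electronic energy above the reactant at its lowest located minimum in the gas phase is 39.9 kcal/mol at B3LYP-D3(BJ)/def2-SVP, 46.5 kcal/mol at B3LYP/6-31G(d), 40.1 kcal/mol at B3LYP-D3(BJ)/6-31G(d), 48.9 kcal/mol at ωB97X-D/def2-SVP and 47.7 kcal/mol at ωB97M-V/def2-TZVP. What of the surroundings? For the one continuum, going from the gas phase to the SMD (solvation model based on density) continuum model of acetonitrile at B3LYP-D3(BJ)/def2-SVP, in electronic energy, moves the barrier, counted from the reactant at its lowest located minimum, by 0.8 kcal/mol, which counts as about the same. For the other, going from the gas phase to the SMD (solvation model based on density) continuum model of toluene at B3LYP-D3(BJ)/def2-SVP, in electronic energy, raises the barrier, counted from the reactant at its lowest located minimum, by 1.4 kcal/mol.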